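Start with the bonds: which are made and which broken in `C(c1cnc(CNc2c(F)c(N)c([c:5]c2)N(C(OC2CC2)=O)C[CH:6]=[CH2:7])cc1)(F)(F)F>>C(c1ncc(cc1)C(F)(F)F)Nc1c(c(N)c2[c:5]([CH2:7][CH:6]CN2C(=O)OC2CC2)c1)F`? C7-C5 forms, and nothing drawn breaks. C7-C6, a double bond in the reactant, becomes a single bond. The change drawn is an attack of an aryl radical on an allyl group that makes a six-membered ring.

What sits around the reacting atoms? C5 is the ring carbon that bears the radical. One neighbour carries a hydrogen, and the other carries the allyl nitrogen. That nitrogen also bears a carbonyl group with a cyclopropyl ether oxygen. C6 carries one hydrogen and is joined to the methylene group on the nitrogen, while C7 is the methylene end of the allyl group. In the product, the radical is drawn on C6.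

What has to be known? How close do C7 and C5 stand at the saddle point, and how much has C7-C6 stretched there? The transition state has C7-C5 at 2.33 Å at the saddle, beside C7-C6 of length 1.34 Å at the saddle point. Against the second value stand a C7-C6 distance of 1.32 Å at the reactant end and a C7-C6 distance of 1.49 Å in the path's last minimum. The new ring bond measures a C7-C5 distance of 1.51 Å at the path's end.

How high is the barrier to reach that structure? Any energy needs its convention: the scale is gas-phase free energy (Grimme's treatment of low modes, 1 atm and 298 K), from the starting minimum. A neural network potential named OrbMol v2 gave coordinates and energies. The computation finds a 5.3 kcal/mol barrier. And where does the step finish? The two sides are separated by a reaction energy of -37.2 kcal/mol, from one end of the path to the other. The barrier comes from one initial conformer. The potential mimics ωB97M-V in def2-TZVPD.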